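`CC(C)(C)C[C:6]1(C)[O:8][NH:1]1`

Consider first what the drawing itself offers. C6 is a ring carbon that carries a methyl group and a neopentyl group. The methyl group sits directly on C6, while the neopentyl group reaches C6 through its methylene carbon. N1 bears one hydrogen, and O8 bears no substituent, being bonded only to C6 and N1. These three atoms make up a three-membered ring, the one ring in the molecule. Neither carbon substituent stands on N1 or O8.

The reaction as drawn is `CC(C)(C)C[C:6]1(C)[O:8][NH:1]1>>CC(C)(C)C/[C:6](C)=[NH+:1]\[O-:8]`. On the right the ring is gone: C6 still holds its methyl and neopentyl groups, N1 keeps its hydrogen and carries a formal positive charge, and O8 carries a formal negative charge and is bonded to N1 alone. Read across the arrow, C6-O8 breaks and C6-N1 rises to a double bond.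

From these structures one would expect the cleavage of C6-O8 to need considerable stretching before the new double bond could develop. The forecaster reasoned that the small ring, the single cleavage and this stretching would fix the height of the barrier. The forecaster concluded that the transition state would sit midway between the closed ring and the open form. It also expected a smooth path in one stage with no intermediate plateau.

Those questions now go to the calculation. For the energies, the level is B3LYP-D3(BJ)/def2-SVP in the gas phase and the energies are given in electronic energy, unless something else is named; a barrier is counted from the minimum at the reactant end of the path. For the bonds, the bond orders are of Wiberg's kind, in the IAO basis.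

Between the closed ring and the saddle point, the bond to follow is C6-O8, the one marked to break. 50% into the stretch of the path in which the bonds change, the electronic energy at B3LYP-D3(BJ)/def2-SVP in the gas phase stands at 29.7 kcal/mol above the minimum at the reactant end of the path; C6-O8 is 1.79 Å long (bond order 0.73).

Where does the transition state lie? The transition state comes at 96% of the stretch of the path in which the bonds change. The blind forecast that the transition state would be central does not hold: judged by how far the bond change has come at the transition state, 89% (under 40% early, over 60% late), the transition state is late; the per cent of the stretch says where it lies on the way, which is another measure.

How high is the barrier? The calculation gives a barrier in electronic energy above the minimum at the reactant end of the path at ωB97M-V/def2-TZVP//B3LYP-D3(BJ)/def2-SVP in the gas phase that comes to 44.9 kcal/mol. Beside it stands a barrier in electronic energy above the minimum at the reactant end of the path at B3LYP-D3(BJ)/def2-SVP in the gas phase that comes to 42.0 kcal/mol. The blind forecast of 33.0 kcal/mol for the barrier in electronic energy above the minimum at the reactant end of the path at B3LYP-D3(BJ)/def2-SVP in the gas phase came out 9.0 kcal/mol too low.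

On the course of the path as a whole, the blind forecast that the path would run in one stage holds: the path runs in one stage.

Returning to C6-O8, 96% into the stretch of the path in which the bonds change, the electronic energy at B3LYP-D3(BJ)/def2-SVP in the gas phase stands at 42.0 kcal/mol above the minimum at the reactant end of the path; C6-O8 is 2.04 Å long (bond order 0.41). At 96% of that stretch the path is not yet at its end: the energy there lies 55.6 kcal/mol above the minimum at the product end of the path. The step has a reaction energy of -13.6 kcal/mol in electronic energy between the minima at the two ends of the path at B3LYP-D3(BJ)/def2-SVP in the gas phase. B3LYP-D3(BJ)/def2-SVP puts this step's reaction energy too low: on the same geometries ωB97M-V/def2-TZVP gives -5.9 kcal/mol.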